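`CCC[C:8]#[N+:2][S-:3].O=C[CH:7]=[CH2:6]`

Two bonds have to be made here, C8-C7 and S3-C6, and none has to be broken outright. Two bonds already present stay in place with a change of order as drawn: C8-N2 drops to a double bond, and C7-C6 drops to a single bond. The reaction as drawn is `CCC[C:8]#[N+:2][S-:3].O=C[CH:7]=[CH2:6]>>CCC[C:8]1=[N:2][S:3][CH2:6][C@H:7]1C=O`.

As drawn, from left to right, this step is a 1,3-dipolar cycloaddition of a nitrile sulfide to an alkene.

In `CCC[C:8]#[N+:2][S-:3]`, C8 carries the propyl group and is triply bonded to N2. N2 bears a formal positive charge, and S3, bonded to N2, bears a formal negative charge. In `O=C[CH:7]=[CH2:6]`, C6 is a methylene end doubly bonded to C7, and C7 carries the aldehyde group. The new connections join the two ends of one partner to the two ends of the other: C8 goes to C7, the carbon with the aldehyde group, and S3 goes to the methylene end C6.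

The drawn product `CCC[C:8]1=[N:2][S:3][CH2:6][C@H:7]1C=O` holds a five-membered ring. Read around that ring, C8 is doubly bonded to N2, N2 is singly bonded to S3, S3 is bonded to C6, C6 to C7, and C7 back to C8. The formal charges are gone, the propyl group remains on C8, and the aldehyde group remains on C7, which is a stereocentre as drawn.

Several questions stand open. How high is the climb from the complex of the two partners, and where along the path does the transition state lie? Do the two new bonds change together or one after the other? Does the path run in one stage or in several? What energy separates the two ends of the path?

The level is B3LYP-D3(BJ)/def2-SVP in the gas phase and the energies are given in electronic energy, unless something else is named; a barrier is counted from the complex of the two partners. By bond order is meant the Wiberg bond order in the IAO basis.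

The atoms to watch are C8 with C7 and S3 with C6, the pairs that are bonded in the drawn ring. On the climb, the separation of these two pairs is what there is to look at.

26% into the stretch of the path in which the bonds change, the electronic energy at B3LYP-D3(BJ)/def2-SVP in the gas phase stands at 6.0 kcal/mol above the complex of the two partners; C8-C7 is 2.54 Å long (bond order 0.10), S3-C6 is 2.64 Å long (0.24).

The next place to look for is the saddle point. The transition state comes at 44% of the stretch of the path in which the bonds change. Judged by how far the bond changes have come, the transition state is early. In the calculation, the climb to it comes out as a barrier in electronic energy above the complex of the two partners at B3LYP-D3(BJ)/def2-SVP in the gas phase that comes to 8.0 kcal/mol. Placed beside it, the calculation has a barrier in electronic energy above the complex of the two partners at ωB97M-V/def2-TZVP//B3LYP-D3(BJ)/def2-SVP in the gas phase that comes to 9.6 kcal/mol.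

Now the two new bonds, each taken on its own. The measure is the place on the stretch where each passes its midpoint. C8-C7 is half changed at 62% of the stretch of the path in which the bonds change, and S3-C6 is half changed at 53% of that stretch.

And the shape of the whole path? The path runs in one stage.

The remaining place to look at takes up the same two pairs of atoms, now on the far side of the saddle point.

96% into the stretch of the path in which the bonds change, the electronic energy at B3LYP-D3(BJ)/def2-SVP in the gas phase stands at 20.4 kcal/mol below the complex of the two partners; C8-C7 is 1.65 Å long (bond order 0.87), S3-C6 is 2.03 Å long (0.89).

The point at 96% of that stretch is not the path's end: its energy stands 8.0 kcal/mol above the minimum at the product end of the path. The calculation gives a -28.4 kcal/mol reaction energy in electronic energy between the minima at the two ends of the path at B3LYP-D3(BJ)/def2-SVP in the gas phase. For steps of this kind the more reliable ωB97M-V/def2-TZVP puts the reaction energy about 10 kcal/mol lower than B3LYP-D3(BJ)/def2-SVP does, which would make it about -38 kcal/mol for this step.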